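`CO[c:2]1o[cH:9][cH:1][cH:6]1.c1csc([CH:7]=[O:4])c1>>CO[C@:2]12O[C@H:9]([CH:1]=[CH:6]1)[C@@H:7](c1cccs1)[O:4]2`

`Cl[c:2]1o[cH:9][cH:1][cH:6]1.c1csc([CH:7]=[O:4])c1>>Cl[C@:2]12O[C@H:9]([CH:1]=[CH:6]1)[C@@H:7](c1cccs1)[O:4]2`

The two reactions shown share their class: either one, taken from left to right as drawn, is a hetero-Diels-Alder reaction of a diene with a heterodienophile.

The methoxy member and the chloro member both use the same aldehyde, a thiophene ring carrying the carbon C7 double-bonded to O4, and both pair it with a furan whose ring runs from C2 through the ring oxygen to C9, C1 and C6. The left-hand side of each reaction is these two separate molecules. The right-hand side is one bridged bicyclic molecule made from both, with C2 and C9 as its bridgeheads. As drawn, the right-hand side has two bonds that the left-hand side lacks: C9-C7 forms, and C2-O4 forms. No bond between two atoms is gone outright, but the drawn double bonds change: C7-O4 drops to a single bond, C9-C1 drops to a single bond, C6-C2 drops to a single bond, and C1-C6 rises to a double bond. The one thing changed from member to member is the group on C2, methoxy in one and chloro in the other. That group sits directly on C2 on both sides, so it stands on an atom whose bonds change: on the right-hand side, C2 carries the group, the ring oxygen, C6 and O4.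

The four numbers rest on the structures optimised at B3LYP-D3(BJ)/def2-SVP; neither the kind of energy nor the medium changes: each number is an electronic reaction energy in the gas phase; reaction energies are ranked with their signs, the more negative being the lower, and not ranked at 1.0 kcal/mol or less apart; for both members the reaction energy is taken between the separate, relaxed molecules of the two sides, right-hand side less left-hand side. At M06-2X/def2-TZVP the methoxy member shows a reaction energy of -0.5 kcal/mol, the chloro member one of 5.7 kcal/mol; the two differ by 6.2 kcal/mol, with the methoxy member the lower. The methoxy member has a reaction energy of -3.2 kcal/mol at ωB97M-V/def2-TZVP, the chloro member one of 2.8 kcal/mol; the two differ by 6.0 kcal/mol, with the methoxy member the lower. Run the chloro member's reaction forwards and the methoxy member's backwards, on paper: the energy of that exchange is the chloro member's reaction energy less the methoxy member's. The shifts from M06-2X/def2-TZVP to ωB97M-V/def2-TZVP are -2.7 kcal/mol (the methoxy member) and -2.9 kcal/mol (the chloro member); the difference reads +6.2 kcal/mol at M06-2X/def2-TZVP and +6.0 kcal/mol at ωB97M-V/def2-TZVP and so changes by 0.2 kcal/mol. Within the class (527 counted pairs from 530 reactions), the median shift of a reaction energy is 0.7 kcal/mol in size, the median change of a difference 0.2 kcal/mol; eight in ten differences change by 0.5 kcal/mol or less; a lower member is named at M06-2X/def2-TZVP in 373 pairs; at ωB97M-V/def2-TZVP that member stays lower in 354, gives way in none, and the call is too close in 19; that count includes this pair. If a further pair from the class is to be judged, take the difference as it stands at M06-2X/def2-TZVP and use that value at ωB97M-V/def2-TZVP: eight pairs out of ten stay within 0.5 kcal/mol; in 354 of the 373 ranked pairs the lower member stays the same; the 0.2 kcal/mol of a difference compares with 0.7 kcal/mol for a reaction energy on its own: at least double; agreement between the two settings is counted; the accuracy of either level is a separate matter. Carried over unchanged, this pair's difference would be off by 0.2 kcal/mol, within the 0.5 kcal/mol allowed; the methoxy member stays the lower member, at M06-2X/def2-TZVP and at ωB97M-V/def2-TZVP.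

How often such an estimate holds was counted on some computed cases of the class; for further cases it may hold less often.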